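`COC[C:9]1=[CH:6][C@H:3]2[CH2:11][CH2:4][C@@H:5]1[C:7](C#N)=[C:2]2C#N>>COC[c:9]1[cH:6][cH:3][c:2](C#N)[c:7](C#N)[cH:5]1.[CH2:11]=[CH2:4]`

`CCO[C:9]1=[CH:6][C@H:3]2[CH2:11][CH2:4][C@@H:5]1[C:7](C#N)=[C:2]2C#N>>CCO[c:9]1[cH:6][cH:3][c:2](C#N)[c:7](C#N)[cH:5]1.[CH2:11]=[CH2:4]`

The two reactions shown share their class: either one, taken from left to right as drawn, is a retro-Diels-Alder loss of an alkene from a bicyclooctadiene to an arene.

In both the methoxymethyl member and the ethoxy member, one bicyclic molecule stands on the left-hand side, and two molecules stand on the right-hand side: ethene and a benzene ring bearing two cyano groups. In the left-hand molecule, bridgehead carbons C3 and C5 are joined by three bridges: one through C11 and C4, one through C6 and C9, and one through C2 and C7. Two bonds break, C3-C11 and C5-C4. C4-C11 rises to a double bond, and these two carbons are the ethene of the right-hand side. The other six ring carbons, C2, C3, C5, C6, C7 and C9, make up the arene ring. C3-C6, C3-C2, C9-C5 and C5-C7, single on the left, gain double-bond character; C6-C9 and C7-C2, double on the left, are ring bonds of the arene on the right.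

The one group changed is the group on C9: in the methoxymethyl member it is joined to C9 through its methylene carbon, and in the ethoxy member through its oxygen. On the left-hand side, C9 is an atom of the double bond C6-C9 and is next to C5, an end of the breaking bond C5-C4; C3, the end of C3-C11, stands two bonds off through C6. On the right-hand side, the group stands on C9 of the arene, between ring atoms C5 and C6, and ethene bears neither group.

What is compared throughout is the electronic reaction energy at B3LYP-D3(BJ)/def2-SVP; lower means more negative or less positive, and a lower member is named only where the two differ by more than 1.0 kcal/mol; structures are not part of the comparison: reactants and products are the gas-phase ones in both media; right-hand side less left-hand side, taken between the separate, relaxed molecules of the two sides: that is either member's reaction energy.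

Taken in the gas phase, the reaction energy is 5.0 kcal/mol in the methoxymethyl member's case and 3.8 kcal/mol in the ethoxy member's; the difference comes to 1.2 kcal/mol, and the lower value belongs to the ethoxy member.

The methoxymethyl member has a reaction energy of 4.3 kcal/mol in a conductor-like polarizable continuum model of toluene, the ethoxy member one of 2.8 kcal/mol, so that the ethoxy member lies 1.5 kcal/mol lower.

Subtracting the methoxymethyl member's reaction energy from the ethoxy member's gives the energy of a formal exchange: the ethoxy member's reaction forwards, the methoxymethyl member's backwards.

On going from the gas phase to the conductor-like model of toluene the reaction energy of the methoxymethyl member shifts by -0.7 kcal/mol, the one of the ethoxy member by -1.0 kcal/mol; that takes the difference from -1.2 kcal/mol to -1.5 kcal/mol: a change of 0.3 kcal/mol.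

Within the class (74 counted pairs from 79 reactions), the median sizes are 0.7 kcal/mol for the shift of a reaction energy and 0.1 kcal/mol for the change of a difference; in eight pairs out of ten the change stays at 0.4 kcal/mol or less; a lower member can be named in the gas phase in 34 pairs: in the conductor-like model of toluene the same member is lower in 33, the other in none, and the call is too close in 1; the pairs counted for the class include this pair.

Given a further pair from this class, the difference in the gas phase serves as the estimate in the conductor-like model of toluene, to within 0.4 kcal/mol eight times out of ten; in 33 of the 34 ranked pairs the lower member stays the same; one reaction energy alone shifts by 0.7 kcal/mol in the median, at least double the 0.1 kcal/mol of a difference; the counts compare one setting with the other and give no verdict on the continuum model.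

Carried over unchanged, this pair's difference would be off by 0.3 kcal/mol, within the 0.4 kcal/mol allowed; in the gas phase as in the conductor-like model of toluene, the lower reaction energy belongs to the ethoxy member.

How often such an estimate holds was counted on some computed cases of the class; for further cases it may hold less often.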